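Four bonds are in question in `CC[C@@:6]1(c2ccc(C(C)=O)cc2)[CH2:3][C:8](=O)[O:2]1>>CC[C:6](c1ccc(C(C)=O)cc1)=[CH2:3].O=[C:8]=[O:2]`: C3-C8, C6-O2, C3-C6 and O2-C8. C3-C8 and C6-O2 have to break; C3-C6 rises to a double bond, and O2-C8 rises to a double bond. As drawn, from left to right, this step is a loss of carbon dioxide from a beta-lactone ([2+2] cycloreversion to an alkene). The ring of the reactant holds four atoms, C6, C3, C8 and O2 in that order, with O2 joined back to C6. C3 is a methylene group that links C6 to C8. C8 is the carbonyl carbon of the lactone: it carries an oxygen outside the ring by a double bond and the ring oxygen O2 by a single bond. O2 is singly bonded to both C8 and C6. C6 bears four different groups, namely O2, C3, an ethyl group and a benzene ring, and it is a stereocentre as drawn. That benzene ring carries an acetyl group at the position para to C6. Every bond within the ethyl group, the benzene ring and the acetyl group stands the same on both sides of the arrow. In the alkene product, the new carbon-carbon double bond joins C3, now a methylene end with its two hydrogens, to C6, which now bears the ethyl group and the acetyl-substituted benzene ring and is no longer a stereocentre. The second product is carbon dioxide, in which C8 holds O2 and the other oxygen, each by a double bond. Geometries from B3LYP-D3(BJ)/def2-SVP; on them electronic energies in the gas phase, barriers from the reactant at its lowest located minimum. Between B3LYP-D3(BJ)/def2-SVP and B3LYP-D3(BJ)/def2-TZVP this step's barrier moves by -3.8 kcal/mol: from 32.9 kcal/mol to 29.1 kcal/mol. In its class, 166 steps computed alike, the same change comes to -3.1 kcal/mol in the median and to between -3.9 kcal/mol and -2.3 kcal/mol in eight of ten: this step lies inside that span. A next step of this class computed alike: its barrier at B3LYP-D3(BJ)/def2-SVP plus the class's median, give or take 0.8 kcal/mol, is what to expect at B3LYP-D3(BJ)/def2-TZVP: it held in eight of ten or more of these steps. Tried on this step: 29.8 kcal/mol expected, 29.1 kcal/mol found at B3LYP-D3(BJ)/def2-TZVP: off by 0.7 kcal/mol, inside the allowance. With the geometries unchanged, a better level, ωB97M-V/def2-TZVP, gives this step a barrier of 39.6 kcal/mol.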